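How do these two ketenes join up, and what should I look at, bond by bond?

Start with what the drawing shows: `CC[CH:4]=[C:2]=O.CC(C)=[C:6]=[O:9]>>CC[C@H:4]1[C:2](=O)[O:9][C:6]1=C(C)C`. In the first ketene, C4 carries an ethyl group and one hydrogen, and it is double-bonded to C2, which holds the terminal oxygen. In the second ketene, C6 sits between O9 and a carbon that bears two methyl groups. So the reacting carbon C4 has an alkyl group directly on it, while the two methyl groups stand one atom away from C6. C2 and C6 are both central carbons of cumulated units, each with a double bond on either side.

The product on the right holds a four-membered ring. Going round it you meet C4, C2, O9 and C6. C2 keeps its carbonyl oxygen, C4 keeps its ethyl group, and the carbon with the two methyl groups stays double-bonded to C6, outside the ring. Two bonds form, C4-C6 and C2-O9. C4-C2 drops to a single bond and C6-O9 drops to a single bond.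

The step drawn here, read from left to right, is a [2+2] cycloaddition of two ketenes to a 4-alkylidene beta-lactone (the diketene type).

From the structures alone, one would expect the electron-rich C4 to attack C6, the electron-poor central carbon of the dimethyl-substituted ketene. The forecaster reasoned that this carbon-carbon bond should lead. As it forms, negative charge should build on O9 and positive character on C2. The forecaster expected O9 then to swing in and close the ring onto C2. That closure should lag because the second ketene would have to rotate and because, the forecaster mistakenly supposed, C2 would become electrophilic only once C4-C6 was well along; as a ketene's central carbon, C2 is electrophilic from the start. The forecaster pictured very unequal bond progress and a path in two stages around a single saddle point. The forecaster judged that the transition state would be central, with the carbon-carbon bond partly made and the oxygen still distant. The barrier should come from two cumulated units giving up their stabilization as the ring forms.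

Now to the calculation, and first a word on terms: unless something else is named, an energy here is an electronic energy at B3LYP-D3(BJ)/def2-SVP in the gas phase, and a barrier is counted from the complex of the two partners. Likewise, by bond order is meant the Wiberg bond order in the IAO basis.

Two distances are worth watching from here on: the one between C4 and C6 and the one between C2 and O9. In the calculation, at 2% of the stretch of the path in which the bonds change the electronic energy at B3LYP-D3(BJ)/def2-SVP in the gas phase is 11.4 kcal/mol above the complex of the two partners, with C4-C6 at 2.48 Å (bond order 0.09), C2-O9 at 2.99 Å (0.02).

Where does the transition state lie? The transition state comes at 52% of the stretch of the path in which the bonds change. Look at the same two distances again, right beside that place on the path. At 50% of the stretch of the path in which the bonds change the electronic energy at B3LYP-D3(BJ)/def2-SVP in the gas phase is 21.8 kcal/mol above the complex of the two partners, with C4-C6 at 1.62 Å (bond order 0.75), C2-O9 at 2.49 Å (0.13).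

At 50% of that stretch the path is not yet at its end: the energy there lies 51.0 kcal/mol above the minimum at the product end of the path. The step carries a -29.2 kcal/mol reaction energy in electronic energy between the minima at the two ends of the path at B3LYP-D3(BJ)/def2-SVP in the gas phase.

How high is the top of the climb? The step has a barrier in electronic energy above the complex of the two partners at B3LYP-D3(BJ)/def2-SVP in the gas phase that comes to 21.8 kcal/mol. Beside it stands a barrier in electronic energy above the complex of the two partners at ωB97M-V/def2-TZVP//B3LYP-D3(BJ)/def2-SVP in the gas phase that comes to 23.1 kcal/mol. The blind forecast of 27.0 kcal/mol for the barrier in electronic energy above the complex of the two partners at B3LYP-D3(BJ)/def2-SVP in the gas phase was 5.2 kcal/mol too high.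

Do the two new bonds change together, or one after the other? Take each bond in turn and ask where its change is at the midpoint: C4-C6 reaches half of its change at 27% of the stretch of the path in which the bonds change, and C2-O9 reaches half of its change at 74% of that stretch. The sequence, then: the blind forecast that C4-C6 would change before C2-O9 along the path holds: along the path C4-C6 changes before C2-O9. At the transition state, C2-O9 is less advanced than C4-C6.

As for the place of the saddle point on the path, the blind forecast that the transition state would be central holds: judged by how far the bond changes have come, the transition state is central. On the shape of the profile as a whole, the forecast that the path would run in two stages does not hold: the path runs in one stage.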